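Let us start with what the forecaster could see, and what it could not. It could see the drawn structures, `C=C/[C:4](N)=[C:3](\[OH:7])[C:9]#N` on one side and `[H]/[O+:7]=[C-:3]\[C:4](N)([C:9]#N)C=C` on the other, and the bonds that change. It saw no number from the calculation. You can read the same things off the drawing. C3 carries the hydroxyl group through O7 and the cyano group through C9. C4 carries the amino group and the vinyl group. In the step the C3-C9 bond breaks and the C4-C9 bond forms, so the cyano group moves over to the neighbouring carbon. The reacting atoms C3, C4 and C9 make up a ring of three atoms at the transition state. In the product C3 is drawn with a negative formal charge and O7 with a positive one.

How did the reasoning go from there? The forecaster pictured the product as a carbon with only two bonded neighbours, fed by the lone pair of the oxygen. It reasoned that the reverse shift, back to the alkene, should run almost without a barrier. The forward step should therefore be strongly uphill, and the forecaster expected a barrier made of the reaction energy and a small extra. The forecaster thought that the cyano group could bridge both carbons through its pi system, so that the shift itself would cost little beyond that climb. From the endothermic direction it inferred that the transition state would lie close to the product side. It expected the new bond to C4 to be fairly short already, and it expected the old bond to C3 to be substantially stretched.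

Now to the calculation, beginning with its conventions: energies are given in electronic energy at ωB97M-V/def2-TZVP//B3LYP-D3(BJ)/def2-SVP in the gas phase, unless something else is named, and a barrier is counted from the minimum at the reactant end of the path. How high is the climb? What comes out is a barrier in electronic energy above the minimum at the reactant end of the path at ωB97M-V/def2-TZVP//B3LYP-D3(BJ)/def2-SVP in the gas phase that comes to 70.6 kcal/mol. On that height, the blind forecast of 58.0 kcal/mol for the barrier in electronic energy above the minimum at the reactant end of the path at ωB97M-V/def2-TZVP//B3LYP-D3(BJ)/def2-SVP in the gas phase lies 12.6 kcal/mol under the calculated value.

What about the three-membered ring itself? Take the forming bond. The optimised saddle point has C4-C9 at 1.63 Å at the transition state, to be set beside C4-C9 at 1.48 Å at the product end of the path. The blind forecast of 1.76 Å for C4-C9 at the transition state is 0.13 Å longer than the calculated value and counts as a hit.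

Then the breaking bond. It starts as C3-C9 at 1.43 Å at the reactant end of the path, and the saddle point shows C3-C9 at 1.75 Å at the transition state. For this distance, the forecast of 1.98 Å for C3-C9 is 0.23 Å longer than the calculated value.

How far have the two bonds come? One more convention is needed here: by bond order is meant the Wiberg bond order in the IAO basis, by charge the IAO charge, at B3LYP-D3(BJ)/def2-SVP. In these terms C4-C9 has covered 69% of the way to its product bond order at the transition state, and C3-C9 has covered 54% of the way to its product bond order. You can also take the two as a pair: on average the two forming and breaking bonds stand at 62% of their change in bond order. As to where the saddle point sits along the path, the blind forecast that the transition state would be late holds: this is a late transition state.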